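The case pairs `COc1ccc(C=[N+]=[N-])cc1` with `C#CC`; with the reacting atoms labelled the transformation is `COc1ccc([CH:8]=[N+:5]=[N-:6])cc1.C[C:7]#[CH:4]>>COc1ccc([C@H:8]2[N:5]=[N:6][CH:4]=[C:7]2C)cc1`. The structures as drawn already say a good deal. In the first partner C8 carries one hydrogen and the ring bearing the methoxy group, and it is joined to N5, which holds the formal positive charge; N6, at the end of the chain, holds the formal negative charge and has no substituent. In the second partner the triple bond runs between C7, which bears the methyl group, and C4, which bears only a hydrogen.

The product `COc1ccc([C@H:8]2[N:5]=[N:6][CH:4]=[C:7]2C)cc1` contains a ring of five atoms built from C8, N5, N6, C4 and C7. Two bonds form: C8-C7 is a new bond, and N6-C4 is a new bond. C8-N5 drops to a single bond in the drawn product. C7-C4, a triple bond at the start, is drawn as a double bond in the ring. The formal charges on N5 and N6 are gone in the product. At the transition state the reacting atoms form a ring of five atoms.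

Three questions remain open once the drawings are exhausted. Where along the path does the transition state lie? How far has each of the two new bonds come there? And how high is the barrier?

Two conventions are needed for what comes next. On energies, barriers are counted from the complex of the two partners; unless something else is named they are given in electronic energy, in the gas phase, at B3LYP-D3(BJ)/def2-SVP. On bonding, the bond orders are of Wiberg's kind, in the IAO basis.

The path is taken from the reactant end, and the thing to look at there is the pair of contacts between the carbon and nitrogen termini of the first partner and the two alkyne carbons. In the calculation, 3% into the stretch of the path in which the bonds change, the electronic energy at B3LYP-D3(BJ)/def2-SVP in the gas phase stands at 11.6 kcal/mol above the complex of the two partners; C8-C7 is 2.62 Å long (bond order 0.06), N6-C4 is 2.53 Å long (0.07).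

The next matter is the position of the saddle point. According to the computed path, the transition state lies at 32% of the stretch of the path in which the bonds change, and judged by how far the bond changes have come, the transition state is early. As for the two new bonds, at the transition state, C8-C7 and N6-C4 are about equally far along. Regarding the overall form of the profile, the path runs in one stage.

The height of the saddle point can now be given. The path's own level yields a barrier of 19.7 kcal/mol in electronic energy above the complex of the two partners at B3LYP-D3(BJ)/def2-SVP in the gas phase. A second treatment on the same geometries yields a barrier of 22.1 kcal/mol in electronic energy above the complex of the two partners at ωB97M-V/def2-TZVP//B3LYP-D3(BJ)/def2-SVP in the gas phase. What is shown is an electronic energy in both cases.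

What remains is the product end, where the same two contacts are the ring bonds of the new heterocycle and the energy is again the quantity to read beside them. Near the end of the computed path, 96% into the stretch of the path in which the bonds change, the electronic energy at B3LYP-D3(BJ)/def2-SVP in the gas phase stands at 34.8 kcal/mol below the complex of the two partners; C8-C7 is 1.57 Å long (bond order 0.95), N6-C4 is 1.58 Å long (0.99).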